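`CC(=O)C(C)(C)[c:4]1[n:8][s:2][c:9](=O)[o:3]1>>CC(=O)C(C)(C)[C:4]#[N+:8][S-:2].O=[C:9]=[O:3]`

`COC(OC)C(C)(C)[c:4]1[n:8][s:2][c:9](=O)[o:3]1>>COC(OC)C(C)(C)[C:4]#[N+:8][S-:2].O=[C:9]=[O:3]`

As drawn, from left to right, either reaction is a loss of carbon dioxide from a 1,3,4-oxathiazol-2-one to a nitrile sulfide.

The acetyl member and the dimethoxymethyl member share one five-membered heterocycle, built from two carbons, one nitrogen, one sulfur and one oxygen. Around the ring the atoms run C4, N8, S2, C9, O3 and back to C4. C9 carries a carbonyl oxygen outside the ring, and C4 carries the side chain. In both reactions two ring bonds break, C4-O3 and S2-C9, and the ring opens into two fragments. No bond forms between atoms that were apart. C9-O3 rises to a double bond, and C4-N8 is drawn as a triple bond in the product. C9, O3 and the carbonyl oxygen leave as carbon dioxide. The other product is the nitrile sulfide, with the chain C4, N8, S2, a positive formal charge on N8 and a negative one on S2. The side chain starts at a carbon that bears two methyl groups and is bonded to C4. The one group that is changed stands on this carbon: an acetyl group in the acetyl member, a dimethoxymethyl group in the dimethoxymethyl member. One carbon separates the changed group from C4.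

The numbers compared are electronic energies in the gas phase; no lower barrier is named where the two lie within 1.0 kcal/mol; both levels are asked on one set of geometries, optimised at B3LYP-D3(BJ)/def2-SVP; both members' barriers are counted from the reactant at its lowest located minimum. At B3LYP-D3(BJ)/def2-SVP the barrier is 32.1 kcal/mol for the acetyl member and 30.0 kcal/mol for the dimethoxymethyl member; the gap is 2.1 kcal/mol, and the lower barrier is the dimethoxymethyl member's. At ωB97M-V/def2-TZVP the calculation gives 38.8 kcal/mol for the acetyl member and 36.6 kcal/mol for the dimethoxymethyl member; between the two lies a gap of 2.2 kcal/mol, the dimethoxymethyl member being the lower. Going from B3LYP-D3(BJ)/def2-SVP to ωB97M-V/def2-TZVP, the barrier of the acetyl member moves by +6.7 kcal/mol, that of the dimethoxymethyl member by +6.6 kcal/mol; the gap, the dimethoxymethyl member's barrier less the acetyl member's, goes from -2.1 kcal/mol to -2.2 kcal/mol: a move of 0.1 kcal/mol. With 189 pairs of 157 reactions of this class counted, by size, the median move is 7.5 kcal/mol for a barrier and 0.4 kcal/mol for a gap, and eight gaps of ten move by 1.0 kcal/mol or less; the order that is called at B3LYP-D3(BJ)/def2-SVP, in 73 pairs, stands at ωB97M-V/def2-TZVP in 71, is turned round in none and is too close to call in 2; this pair is among those counted. Where a further pair of the class comes in, the gap at B3LYP-D3(BJ)/def2-SVP carries over to ωB97M-V/def2-TZVP as it is, within 1.0 kcal/mol in eight cases of ten; a barrier by itself moves by 7.5 kcal/mol in the median, at least twice as far as a gap (0.4 kcal/mol); these numbers are on the change of level alone, not on how true either level is. The gap of this pair moves by 0.1 kcal/mol, which lies within the 1.0 kcal/mol of eight in ten; and the order stands: the lower barrier is the dimethoxymethyl member's at B3LYP-D3(BJ)/def2-SVP and at ωB97M-V/def2-TZVP.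

How often such an estimate holds was counted on some computed cases of the class; for further cases it may hold less often.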